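A formyl group and an azo nitrogen are bonded to one alkene carbon in the reaction `C=[C:3](/[N:8]=[N:7]/C)[CH:4]=O>>C=[C-:3]/[N+:8](=[N:7]/C)[CH:4]=O`. The class of this step gathers steps that start from one molecule, drawn from two public data sets and recomputed alike, in each of which, as here, a carbon-nitrogen bond forms and a carbon-carbon bond breaks. In the steps of one class the same bonds change and the same ones share an atom; the members have at most 10 non-hydrogen atoms. The reactant is an open chain of seven non-hydrogen atoms, drawn with no formal charges. C3 is its branching carbon: a double bond joins it to a terminal methylene, and single bonds join it to the formyl carbon C4 and to the azo nitrogen N8. C4 bears one hydrogen and a double-bonded oxygen. N8 is double-bonded to N7, and N7 carries a methyl group. C3 stands between C4 and N8 in the reactant, and these two atoms share no bond. In the step, the C3-C4 bond breaks and the C4-N8 bond forms. The formyl group, attached to C3 in the reactant, is attached to N8 in the product. New in the product is a nitrogen with three neighbours, C3, C4 and N7, and a formal positive charge. C3 now has two neighbours, the methylene carbon and N8, and bears a formal negative charge. Both barriers are electronic energies in the gas phase, counted from the minimum at the reactant end of the path, on geometries from B3LYP-D3(BJ)/def2-SVP. This step's barrier reads 56.5 kcal/mol at B3LYP/def2-SVP and 56.6 kcal/mol at B3LYP-D3(BJ)/def2-SVP, a move by +0.1 kcal/mol. That move has a median of -0.3 kcal/mol in its class (297 steps computed alike) and runs from -1.0 kcal/mol to +0.4 kcal/mol in eight of ten: this step lies inside that span. The class's median move is small, -0.3 kcal/mol, so it is the allowance that counts; what carries over to a next step computed alike is the barrier at B3LYP/def2-SVP plus the class's median, with an allowance of 0.7 kcal/mol, as an estimate of the barrier at B3LYP-D3(BJ)/def2-SVP: it held in eight of ten or more of these steps. Left as it stands, this step's 56.5 kcal/mol at B3LYP/def2-SVP lies 0.1 kcal/mol from its barrier at B3LYP-D3(BJ)/def2-SVP; the sum with the median, 56.2 kcal/mol, is 0.4 kcal/mol off, within the allowance; on this step the median added makes the miss larger, not smaller. This step belongs to the 297 steps counted.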